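Student: How high is the barrier of this cycloaddition, and which number am I supposed to quote?

Start with the drawn structures. In `COC(=O)[C:6](C#N)=[N+:7]=[N-:9]` the carbon C6 carries a methyl ester group and a cyano group, and it is joined to N7, which is joined to the terminal N9. In `Cl[C:5]#[CH:8]` C5 bears the chlorine and C8 bears the hydrogen. Two bonds form, C6-C8 and N9-C5, and the product `COC(=O)[C@@:6]1(C#N)[N:7]=[N:9][C:5](Cl)=[CH:8]1` holds a ring of five atoms.

From the structures alone, the forecaster reasoned that the two groups on the dipole carbon should make it a poor nucleophile there. It reasoned that the chloroalkyne would be only a middling partner, so that the orbital matching should be mediocre in both directions. The forecaster expected further cost from bending the linear alkyne and the dipole, and from the s-trans arrangement. For the reaction energy, the forecaster argued that two pi bonds would be traded for two sigma bonds, and that using up a triple bond should release much energy.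

Now a convention is needed: energies are given in electronic energy at ωB97M-V/def2-TZVP//B3LYP-D3(BJ)/def2-SVP in the gas phase, unless something else is named, and a barrier is counted from the separated molecules. For this saddle point the calculation gives a 22.6 kcal/mol barrier in electronic energy above the separated molecules at ωB97M-V/def2-TZVP//B3LYP-D3(BJ)/def2-SVP in the gas phase. Concerning that climb, the blind forecast of 15.0 kcal/mol for the barrier in electronic energy above the separated molecules at ωB97M-V/def2-TZVP//B3LYP-D3(BJ)/def2-SVP in the gas phase was 7.6 kcal/mol too low. The blind forecast of -45.0 kcal/mol for the reaction energy in electronic energy between the separate, relaxed molecules of the two sides at ωB97M-V/def2-TZVP//B3LYP-D3(BJ)/def2-SVP in the gas phase was 0.6 kcal/mol too high, which counts as a hit.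

The same geometries can be evaluated in other ways: the barrier in electronic energy above the separated molecules in the gas phase, always with the saddle point and the minima on both sides as optimised at B3LYP-D3(BJ)/def2-SVP, comes to 17.7 kcal/mol at B3LYP-D3(BJ)/def2-SVP, 15.5 kcal/mol at B3LYP-D3(BJ)/6-31G(d), 20.6 kcal/mol at M06-2X/6-31G(d), 25.3 kcal/mol at ωB97X-D/def2-TZVP and 22.6 kcal/mol at ωB97M-V/def2-TZVP. Against the geometry's own level, going from B3LYP-D3(BJ)/def2-SVP to B3LYP-D3(BJ)/6-31G(d)//B3LYP-D3(BJ)/def2-SVP, in electronic energy in the gas phase, lowers the barrier, counted from the separated molecules, by 2.2 kcal/mol. Next, going from B3LYP-D3(BJ)/def2-SVP to M06-2X/6-31G(d)//B3LYP-D3(BJ)/def2-SVP, in electronic energy in the gas phase, raises the barrier, counted from the separated molecules, by 2.9 kcal/mol. Likewise going from B3LYP-D3(BJ)/def2-SVP to ωB97X-D/def2-TZVP//B3LYP-D3(BJ)/def2-SVP, in electronic energy in the gas phase, raises the barrier, counted from the separated molecules, by 7.5 kcal/mol.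

The surrounding medium comes at the end. For acetonitrile, going from the gas phase to a conductor-like polarizable continuum model of acetonitrile at B3LYP-D3(BJ)/def2-SVP, in electronic energy, raises the barrier, counted from the separated molecules, by 2.2 kcal/mol, while going from the gas phase to the SMD (solvation model based on density) continuum model of acetonitrile at B3LYP-D3(BJ)/def2-SVP, in electronic energy, moves the barrier, counted from the separated molecules, by 0.7 kcal/mol, which counts as about the same. For toluene, going from the gas phase to a conductor-like polarizable continuum model of toluene at B3LYP-D3(BJ)/def2-SVP, in electronic energy, raises the barrier, counted from the separated molecules, by 1.2 kcal/mol, and going from the gas phase to the SMD (solvation model based on density) continuum model of toluene at B3LYP-D3(BJ)/def2-SVP, in electronic energy, moves the barrier, counted from the separated molecules, by 0.2 kcal/mol, which counts as about the same.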